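The diene `[CH2:5]=[CH:1][C:6](=[CH2:7])Cl` carries a chlorine atom on C6, one of its two inner carbons; the other inner carbon, C1, bears only hydrogen, and both ends, C5 and C7, are methylene groups. In the alkene `[CH2:8]=[CH:3]C(=O)NC` the methylamide group sits on C3, while C8 is an unsubstituted methylene end.

Which bonds must change to reach `CNC(=O)[C@@H:3]1[CH2:5][CH:1]=[C:6](Cl)[CH2:7][CH2:8]1`? C5-C3 forms and C7-C8 forms, so a six-membered carbocycle closes. C5-C1 drops to a single bond, C6-C7 drops to a single bond and C3-C8 drops to a single bond, while C1-C6 rises to a double bond. The chlorine therefore ends on the ring's double bond, and the amide-bearing C3 becomes a stereocentre joined to C5.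

What does the saddle point look like? The reacting atoms form a ring of six atoms there, the diene is s-cis and the approach is endo. This structure and the minima on both sides were optimised at B3LYP-D3(BJ)/def2-SVP in the gas phase; each further level is a single point on those geometries.

How high is the climb at the geometry's own level? A convention is needed before any energy: unless something else is named, an energy here is an electronic energy at B3LYP-D3(BJ)/def2-SVP in the gas phase, and a barrier is counted from the separated molecules. For this saddle point the optimisation yields a barrier of 11.3 kcal/mol in electronic energy above the separated molecules at B3LYP-D3(BJ)/def2-SVP in the gas phase. The product side is reached with a reaction energy in electronic energy between the separate, relaxed molecules of the two sides at B3LYP-D3(BJ)/def2-SVP in the gas phase that comes to -47.7 kcal/mol.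

What is left when the dispersion term is taken away? On the same geometries the result is a barrier of 20.9 kcal/mol in electronic energy above the separated molecules at B3LYP/def2-SVP//B3LYP-D3(BJ)/def2-SVP in the gas phase. Put as a shift, at B3LYP-D3(BJ)/def2-SVP, in electronic energy, the D3(BJ) dispersion term lowers the barrier, counted from the separated molecules, by 9.7 kcal/mol.

What does the other small basis set give, with the dispersion term kept? Here the calculation finds a barrier of 10.9 kcal/mol in electronic energy above the separated molecules at B3LYP-D3(BJ)/6-31G(d)//B3LYP-D3(BJ)/def2-SVP in the gas phase. Against the geometry's own level, in electronic energy in the gas phase, the change from B3LYP-D3(BJ)/def2-SVP to B3LYP-D3(BJ)/6-31G(d)//B3LYP-D3(BJ)/def2-SVP moves the barrier, counted from the separated molecules, by 0.3 kcal/mol, which counts as about the same.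

What comes of keeping the basis set and exchanging the density functional? The answer is a barrier of 15.5 kcal/mol in electronic energy above the separated molecules at ωB97X-D/def2-SVP//B3LYP-D3(BJ)/def2-SVP in the gas phase, and in electronic energy in the gas phase, the change from B3LYP-D3(BJ)/def2-SVP to ωB97X-D/def2-SVP//B3LYP-D3(BJ)/def2-SVP raises the barrier, counted from the separated molecules, by 4.2 kcal/mol. On those geometries the step also comes with a reaction energy in electronic energy between the separate, relaxed molecules of the two sides at ωB97X-D/def2-SVP//B3LYP-D3(BJ)/def2-SVP in the gas phase that comes to -55.5 kcal/mol.

Two levels remain, which share one density functional and differ in basis set. What is the barrier at each? One of them has a barrier of 15.7 kcal/mol in electronic energy above the separated molecules at M06-2X/6-311+G(d,p)//B3LYP-D3(BJ)/def2-SVP in the gas phase. As a shift, in electronic energy in the gas phase, the change from B3LYP-D3(BJ)/def2-SVP to M06-2X/6-311+G(d,p)//B3LYP-D3(BJ)/def2-SVP raises the barrier, counted from the separated molecules, by 4.5 kcal/mol. At the other one the computed value is a barrier of 17.2 kcal/mol in electronic energy above the separated molecules at M06-2X/def2-TZVP//B3LYP-D3(BJ)/def2-SVP in the gas phase. For this last level, in electronic energy in the gas phase, the change from B3LYP-D3(BJ)/def2-SVP to M06-2X/def2-TZVP//B3LYP-D3(BJ)/def2-SVP raises the barrier, counted from the separated molecules, by 6.0 kcal/mol. Outside that comparison, ωB97M-V/def2-TZVP, which benchmarks usually find more accurate, gives this step a barrier of 18.0 kcal/mol and a reaction energy of -48.5 kcal/mol on the same geometries.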